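Which bonds have to be made and broken in `CO[CH2:2][C:1]1([N+:6](=[O:5])[O-:4])CCCC1>>CO[CH:2]=[C:1]1CCCC1.[N:6](=[O:5])[OH:4]`, and what is each molecule on its two sides?

H2-O4 forms, while H2-C2 and C1-N6 break. As drawn, from left to right, this step is a five-centre loss of nitrous acid from a nitroalkane.

Take the left side slowly. The reactant, `CO[CH2:2][C:1]1([N+:6](=[O:5])[O-:4])CCCC1`, is one neutral molecule built on a five-membered carbon ring. C1 is a ring atom and bears no hydrogen; C1-N6 ties it to the nitro group, and C2-C1 ties it to the side chain. Inside the nitro group, N6 carries a formal positive charge, O4 carries a formal negative charge, and O5 is joined to N6 by a double bond. C2 is a methylene carbon with a methoxy group on it, and H2 is one of its two hydrogens. The atoms H2, C2, C1, N6 and O4 form an unbroken chain, with the hydrogen at one end and the oxygen that takes it up at the other.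

The right side holds two neutral molecules. In `CO[CH:2]=[C:1]1CCCC1`, C2-C1 rises to a double bond that stands outside the ring, and one hydrogen remains on C2. The other molecule, `[O:5]=[N:6][OH:4]`, is nitrous acid: the former H2 is now bonded to O4, and the formal charges on N6 and O4 are gone.

Both reaction energies are differences between the separate, relaxed molecules of the two sides, product side less reactant side; throughout this class one molecule becomes two; everything here is at B3LYP-D3(BJ)/def2-SVP in the gas phase, the geometries and harmonic frequencies too; free energies are for ideal gases at 298.15 K, each species at 1 atm; the entropy term of a correction is minus that temperature times the change of entropy, so a loss of entropy gives it a plus sign. This step has an electronic reaction energy of 24.6 kcal/mol; in free energy it stands at 7.6 kcal/mol: a correction of -17.0 kcal/mol. -13.7 kcal/mol is the entropy term by itself: splitting one molecule into two trades vibration for translation and rotation; the remaining -3.3 kcal/mol of the correction comes from zero-point energy and thermal enthalpy. Over all 8,900 computed steps in which one molecule becomes two, whatever their class, none larger than 27 non-hydrogen atoms, the corrections centre on a median of -15.2 kcal/mol, with four in five between -17.1 kcal/mol and -13.4 kcal/mol; for a similar step of a class not counted here the rule by the count of molecules says: take 15.2 kcal/mol off its electronic reaction energy; margin 1.9 kcal/mol. The margin is too narrow for some kinds of splitting, though, which take off about 18 kcal/mol. Among 94 counted steps of this class the median correction is -16.6 kcal/mol; -17.7 kcal/mol to -15.7 kcal/mol holds four in five; the step told here stands inside that range. The reaction energy in free energy of a further step of this class is estimated as its electronic reaction energy less 16.6 kcal/mol, the margin being 1.1 kcal/mol (how far that range reaches from its median: at least four in five of the counted steps stay within that margin); such a margin covers the correction alone and says nothing of how accurate either reaction energy is. Worked on this step, the rule by the count of molecules gives 9.4 kcal/mol; the calculation has 7.6 kcal/mol; the two lie 1.8 kcal/mol apart, inside the count's margin of 1.9 kcal/mol. By the class's median, 24.6 kcal/mol less 16.6 kcal/mol, the estimate for this step is 8.0 kcal/mol: a gap of 0.4 kcal/mol to the computed 7.6 kcal/mol, inside the class's margin of 1.1 kcal/mol; the nearer estimate is the class's.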